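Let us draw the two molecules side by side: `C[CH:3]=[N+:4]=[N-:2]` and `c1ccc(CC[C:6]#[CH:5])cc1`. In the first, C3 carries a methyl group and one hydrogen and is double-bonded to N4, which bears the formal plus charge, and N2 at the far end bears the formal minus charge. In the second, C5 carries one hydrogen and nothing else, C6 carries a two-carbon chain ending in a phenyl ring, and a triple bond joins C5 to C6. We see one substituted carbon on each molecule, C3 and C6, and one reacting end with no carbon group on it, N2 and C5.

Both ends of the first molecule have to reach the two ends of the second, and each product is a ring of five atoms. The pairing can go two ways. On the substituted carbon at carbon path, C3-C6 forms and N2-C5 forms, and we arrive at `C[C@@H:3]1[N:4]=[N:2][CH:5]=[C:6]1CCc1ccccc1`. On the substituted carbon at nitrogen path, C3-C5 forms and N2-C6 forms, and we arrive at `C[C@@H:3]1[CH:5]=[C:6](CCc2ccccc2)[N:2]=[N:4]1`. On either path C3-N4 drops to a single bond, and C5 and C6 end up joined by a double bond. In the first product the methyl-bearing C3 sits directly next to the chain-bearing C6; in the second, the ring places C5 between C3 and C6.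

From the structures one would expect the filled orbital of the diazo molecule and the empty orbital of the alkyne to set the course. The forecaster reasoned that the empty orbital would have its larger lobe on C5. It reasoned that the strongest bonding would therefore come from uniting C3 with C5. The forecaster argued that the other pairing would force the methyl group and the chain onto one forming bond. The forecaster judged that a mild polarisation of the alkyne would give a modest electronic preference, and that the methyl group on C3 would push the difference upward. The forecaster expected that the substituted carbon at nitrogen path would have the lower barrier, and it guessed a figure for the gap.

Unless something else is named, barriers are counted from the separated molecules and given in electronic energy, in the gas phase, at ωB97M-V/def2-TZVP//B3LYP-D3(BJ)/def2-SVP. The blind forecast that the substituted carbon at nitrogen path would have the lower barrier holds: the barrier in electronic energy above the separated molecules at ωB97M-V/def2-TZVP//B3LYP-D3(BJ)/def2-SVP in the gas phase on the substituted carbon at nitrogen path, 14.1 kcal/mol, is lower than that on the substituted carbon at carbon path, 15.2 kcal/mol. On the size of the gap, the blind forecast of 2.5 kcal/mol for the gap by which the substituted carbon at nitrogen path would lie below the other, both barriers taken in electronic energy above the separated molecules at ωB97M-V/def2-TZVP//B3LYP-D3(BJ)/def2-SVP in the gas phase, came out 1.4 kcal/mol too large, which counts as a hit.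

Now we follow each path to its saddle point. The bond orders are of Wiberg's kind, in the IAO basis, at B3LYP-D3(BJ)/def2-SVP. We look at the pairing of C3 with C6. C3-C6 has covered 29% of the way to its product bond order at the transition state of the substituted carbon at carbon path, and N2-C5 has covered 23% of the way to its product bond order. And now the pairing of C3 with C5. C3-C5 has covered 30% of the way to its product bond order at the transition state of the substituted carbon at nitrogen path, and N2-C6 has covered 21% of the way to its product bond order.

We can set the two paths beside each other. The substituted carbon at nitrogen path is favoured over the substituted carbon at carbon path, of the paths computed, and the barrier in electronic energy above the separated molecules at ωB97M-V/def2-TZVP//B3LYP-D3(BJ)/def2-SVP in the gas phase of the substituted carbon at nitrogen path lies 1.1 kcal/mol below that of the substituted carbon at carbon path.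

How do the two saddle points compare? Along the reaction path, the transition state is early in both paths. For the forming bonds, the mean share of their change in bond order that the two forming bonds have made at the transition state of the substituted carbon at carbon path, 26%, and that at the transition state of the substituted carbon at nitrogen path, 26%, are about the same. One more measure of each saddle point remains on the board. The synchronicity at the transition state of the substituted carbon at nitrogen path, 0.83, is smaller than that at the transition state of the substituted carbon at carbon path, 0.89.

And the products? The reaction energy in electronic energy between the separate, relaxed molecules of the two sides at ωB97M-V/def2-TZVP//B3LYP-D3(BJ)/def2-SVP in the gas phase on the substituted carbon at carbon path, -58.5 kcal/mol, is higher than that on the substituted carbon at nitrogen path, -59.6 kcal/mol. We finish with the barriers at the level used for the geometries: the barrier in electronic energy above the separated molecules at B3LYP-D3(BJ)/def2-SVP in the gas phase on the substituted carbon at carbon path, 12.4 kcal/mol, is higher than that on the substituted carbon at nitrogen path, 10.7 kcal/mol.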